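The ring of reacting atoms at the saddle point of `C[C:8](=[O:9])[N:2](O)[C:5]#N>>C/[C:8]([O:9][C:5]#N)=[N:2]\O` has four members: C8, O9, C5 and N2. The class of this step gathers steps that start from one molecule, drawn from two public data sets and recomputed at one level, in each of which, as here, a carbon-oxygen bond forms, a carbon-nitrogen bond breaks, a carbon-nitrogen single bond becomes a double bond and a carbon-oxygen double bond becomes a single bond. The sorting looks at the changing bonds and at which of them share an atom, at nothing beyond in the molecule; the members hold up to 10 non-hydrogen atoms. The reactant is an open-chain molecule built on N2, a nitrogen that carries three groups and no hydrogen: an acetyl group through C8, a hydroxyl group, and a cyano group through C5. C8 bears the methyl group of the acetyl unit and is double-bonded to O9, a terminal atom bonded to C8 alone. C5 is triple-bonded to its terminal nitrogen. Both structures are drawn neutral, with no formal charge on any atom. Along the chain of the reactant, O9 and C5 are separated by C8 and N2, and the new bond joins these two ends: O9-C5 forms and N2-C5 breaks in the same step. In that step C8-N2 rises to a double bond and C8-O9 drops to a single bond. The product has the cyano group on O9, which now links C8 to C5; N2 bears the hydroxyl group beside its double bond to C8, and this hydroxyl group stands cis to the methyl group on C8 across that double bond. In this class one molecule passes through the saddle point; its barriers here are measured from the minimum at the reactant end of the path, at B3LYP-D3(BJ)/def2-SVP, on that level's own geometries and harmonic frequencies, the gas ideal at 1 atm, 298.15 K. Three terms lead from the electronic barrier to the free energy of activation: zero-point energy, thermal enthalpy, and minus the temperature times the entropy, each as a change. The electronic barrier of this step, 52.8 kcal/mol, becomes 52.2 kcal/mol in free energy: the correction amounts to -0.6 kcal/mol. Counted over 111 of the class's steps, the correction has a median of -2.3 kcal/mol; the middle four fifths reach from -3.1 kcal/mol to -1.1 kcal/mol; the step told here lies over that range. The rule to carry over: electronic barrier less 2.3 kcal/mol gives the barrier in free energy, within 1.2 kcal/mol for at least four in five counted steps. Tried on this step: 52.8 kcal/mol with 2.3 kcal/mol taken off comes to 50.5 kcal/mol; the calculation gives 52.2 kcal/mol: 1.7 kcal/mol off, outside the margin.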